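Cyano member: `N#C[C:2](C#N)=[CH:6][CH2:5][N:1]=[N+:4]=[N-:3]>>N#C[C:2](C#N)([CH:6]=[CH2:5])[N:3]=[N+:4]=[N-:1]`. Propyl member: `CCC[C:2](CCC)=[CH:6][CH2:5][N:1]=[N+:4]=[N-:3]>>CCC[C:2](CCC)([CH:6]=[CH2:5])[N:3]=[N+:4]=[N-:1]`. As drawn, from left to right, either reaction is a [3,3]-sigmatropic shift of an allylic azide (Winstein rearrangement).

The single change between the two structures lies on C2: the cyano member carries two cyano groups on this carbon, and the propyl member carries two propyl groups, each an open chain of three carbons. The rest of the reactant is the same in both. C2 is joined by a double bond to C6, C6 is a carbon bearing one hydrogen, and C6 is joined to the methylene carbon C5. C5 bears the azide through N1, with N4 as the central nitrogen and N3 as the terminal one. In both reactions the N3-C2 bond forms and the N1-C5 bond breaks. C6-C2 drops to a single bond, and C5-C6 rises to a double bond. The varied groups therefore sit directly on an atom that gains a bond to nitrogen. Each product has C2 as a saturated carbon carrying four substituents: its two cyano or propyl groups, the azide through N3, and a vinyl group made of C6 and C5. N1 is now the terminal nitrogen of the azide.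

The kind of energy and the level stay the same throughout: electronic energy, at B3LYP-D3(BJ)/def2-SVP; one set of geometries, from the gas phase, serves both media; the two barriers have one kind of zero: the reactant at its lowest located minimum; no lower barrier is named where the two lie within 1.0 kcal/mol. In the gas phase one finds a barrier of 32.3 kcal/mol for the cyano member and of 22.9 kcal/mol for the propyl member, a gap of 9.4 kcal/mol with the propyl member as the lower. In a conductor-like polarizable continuum model of toluene the barrier is 32.9 kcal/mol for the cyano member and 22.0 kcal/mol for the propyl member: the two lie 10.9 kcal/mol apart, and the propyl member has the lower barrier. From the gas phase to the conductor-like model of toluene the cyano member's barrier moves by +0.6 kcal/mol and the propyl member's by -0.9 kcal/mol; the gap, the propyl member's barrier less the cyano member's, goes from -9.4 kcal/mol to -10.9 kcal/mol: a move of 1.5 kcal/mol. For the 106 pairs counted in this class, which 82 reactions make up, the sizes of the moves have these medians: 0.8 kcal/mol for a barrier, 0.7 kcal/mol for a gap; for eight of ten gaps the move is 1.0 kcal/mol or less; 92 of the pairs have a gap that is called in the gas phase: in the conductor-like model of toluene the order is kept in 91 of these, turned round in none and too close to call in 1; the count holds this pair too. As for a further pair of this class, what the gap is in the gas phase serves as the estimate in the conductor-like model of toluene, and 1.0 kcal/mol is what eight of ten keep within; against a gap's 0.7 kcal/mol, a barrier's own median move is 0.8 kcal/mol: more, but not twice as much; how true the continuum model is lies outside these numbers. This pair's own move of the gap, 1.5 kcal/mol, lies beyond the 1.0 kcal/mol of eight in ten; the propyl member has the lower barrier in the gas phase and in the conductor-like model of toluene alike: the order holds.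

How often such an estimate holds was counted on some computed cases of the class; for further cases it may hold less often.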